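Exam question: which molecules stand on the two sides of `C[S@:3](=[O:4])[S:6][CH2:2]c1ccc(Cl)cc1>>C[S:3][OH:4].Clc1ccc([CH:2]=[S:6])cc1`, and which bonds differ between them? The ring of atoms in which the bonds change has five members: H2, C2, S6, S3 and O4. As drawn, from left to right, this step is a syn elimination of a thiosulfinate over five centres, giving a thiocarbonyl compound and a sulfenic acid.

On the left stands one molecule, the thiosulfinate `C[S@:3](=[O:4])[S:6][CH2:2]c1ccc(Cl)cc1`. Its sulfinyl sulfur S3 is a stereocentre as drawn; it carries a methyl group and the doubly bonded O4, and a single bond joins it to S6. S6 links S3 to the methylene carbon C2, which bears the para-chlorophenyl ring and has H2 as one of its two hydrogens. On the right stand two molecules: the sulfenic acid `C[S:3][OH:4]`, which holds S3, O4 and H2, and the thiocarbonyl compound `[S:6]=[CH:2]c1ccc(Cl)cc1`, which holds C2, S6 and the para-chlorophenyl ring. S3 in the sulfenic acid is no stereocentre. New on the product side is H2-O4, which puts the hydrogen from C2 onto the oxygen. H2-C2 breaks, and S6-S3 breaks. C2-S6 rises to a double bond, and S3-O4 drops to a single bond.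

Everything here is at B3LYP-D3(BJ)/def2-SVP in the gas phase, the geometries and harmonic frequencies too; throughout this class one molecule becomes two; a reaction energy here is the product side's energy less the reactant side's, taken between the separate, relaxed molecules of the two sides; each species counts as an ideal gas at 1 atm, 298.15 K. This step's reaction energy: 12.6 kcal/mol in electronic energy, -1.6 kcal/mol in free energy; the correction is -14.2 kcal/mol. The entropy term alone comes to -12.6 kcal/mol: two molecules move and turn freely where one did, and what was vibration is now free motion; the remaining -1.6 kcal/mol of the correction comes from zero-point energy and thermal enthalpy. Class aside, over 8,144 computed steps in which one molecule becomes two, none larger than 24 non-hydrogen atoms, around a median of -15.1 kcal/mol, four in five of the corrections lie from -17.1 kcal/mol to -13.3 kcal/mol; for a step whose class is not counted, that gives: electronic reaction energy less 15.1 kcal/mol, margin 2.0 kcal/mol. That margin comes from the steps counted, most of which lose a small molecule, and does not hold for every class: many steps that split a molecule take off about 18 kcal/mol. Set apart as this class, 83 counted steps show a median correction of -14.2 kcal/mol, with -15.4 kcal/mol to -13.5 kcal/mol for four in five; the step told here stands inside that range. The class's rule gives a further step's reaction energy in free energy as its electronic reaction energy less 14.2 kcal/mol, give or take 1.2 kcal/mol, that range's farthest reach from its median; it is the correction's spread that the margin measures: how accurate the reaction energy is at this level is another matter. On this step the coarser rule gives -2.5 kcal/mol against -1.6 kcal/mol computed: 0.9 kcal/mol apart, inside the coarser rule's margin of 2.0 kcal/mol. With the class's median, 12.6 kcal/mol less 14.2 kcal/mol, the estimate for this step, -1.6 kcal/mol, meets the computed value to the tenth; of the two the class's rule lands nearer. The def2-SVP basis is too small for the bonds of oxidised sulfur. This step's electronic reaction energy is better taken from ωB97M-V/def2-TZVP, which on the same geometries gives +19.0 kcal/mol. In free energy that makes +4.8 kcal/mol, which is uphill, not downhill.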